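The ring of reacting atoms at the saddle point has six members, and the bonds of the step `C[C:9](C(O)[C:8](N)=[O:5])([OH:6])[CH3:3]>>C[C:9](C(O)[C:8](N)([OH:5])[CH3:3])=[O:6]` change inside it. This step is classed by the bonds that change in it: a carbon-carbon bond forms, a hydrogen-oxygen bond forms, a carbon-carbon bond breaks, a hydrogen-oxygen bond breaks, a carbon-oxygen single bond becomes a double bond and a carbon-oxygen double bond becomes a single bond; the other members are steps that start from one molecule, taken from two public data sets and computed anew, that share this pattern. Membership goes by the changing bonds and by which of them share an atom, not by what else the molecule bears; the largest member has 10 non-hydrogen atoms.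

The reactant, `C[C:9]([CH3:3])([OH:6])C(O)[C:8](N)=[O:5]`, is a primary amide. Its amide carbon C8 bears the amino group and the doubly bonded oxygen O5, and it is joined to a central carbon that carries a hydroxyl group and a hydrogen. That central carbon also joins C9, a tertiary alcohol carbon with two methyl groups, one of them C3, and the hydroxyl oxygen O6, whose hydrogen is H6. C8 and C9 share no bond; the central carbon stands between them. On the carbon side of the change, C3-C9 breaks and C3-C8 forms. On the oxygen side, O6-H6 breaks and O5-H6 forms. C9-O6 rises to a double bond and C8-O5 drops to a single bond. The product, `C[C:9](=[O:6])C(O)[C:8]([CH3:3])(N)[OH:5]`, is a ketone at C9, which bears the other methyl group, the doubly bonded O6 and the central carbon. C8 now bears the amino group, the hydroxyl oxygen O5, the methyl carbon C3 and the central carbon.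

One level throughout, B3LYP-D3(BJ)/def2-SVP, gas phase, geometries and harmonic frequencies included; in this class one molecule passes through the saddle point; each barrier is taken from the minimum at the reactant end of the path. At absolute zero the vibrations still hold energy, the zero-point energy; its change up to the saddle point corrects the electronic barrier. -3.5 kcal/mol: that is the correction of this step, whose barrier is 72.7 kcal/mol in electronic energy and 69.2 kcal/mol with zero-point energy. Among 162 steps of this class the correction runs from -4.6 kcal/mol to -2.2 kcal/mol in four cases of five, with -3.3 kcal/mol as its median; the step told here lies inside that range. To estimate a further step of this class, take 3.3 kcal/mol off its electronic barrier and expect to be within 1.3 kcal/mol, as for at least four in five counted steps. Applied here the rule yields 69.4 kcal/mol, the calculation 69.2 kcal/mol; that leaves 0.2 kcal/mol, which is inside the margin.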